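Two bonds have to be made in `N#CC[N:4]=[N+:2]=[N-:6].CCOC(=O)[C:1]#[CH:8]>>CCOC(=O)[c:1]1[n:4](CC#N)[n:2][n:6][cH:8]1`: N4-C1 and N6-C8. As drawn, from left to right, this step is a 1,3-dipolar cycloaddition of an azide to an alkyne.

The azide is a chain of three nitrogens, N4, N2 and N6. N4 is the inner end: it carries a methylene group, and that methylene carries a cyano group. N2, in the middle, has the formal positive charge, and N6, the outer end, has the formal negative charge. The alkyne has two carbons joined by the triple bond C1-C8. C1 carries the ethyl ester group through the carbonyl carbon of the ester, and C8 carries the terminal hydrogen of the alkyne. The two ends of the azide chain meet the two alkyne carbons: N4 goes to the ester-bearing carbon C1, and N6 goes to the hydrogen-bearing carbon C8. Nothing has to be broken outright: C1-C8 and N2-N6 stay as links between their atoms, and both become bonds of the new ring. The ester group and the cyano group take part in no bond change as drawn. The product holds a five-membered ring of three nitrogens and two carbons, closed by the new bonds. In that ring N4 bears the cyanomethyl arm, its neighbour C1 bears the ester group, N2 and N6 stand bare of substituents, and C8 keeps its hydrogen.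

Gas phase, electronic energies, barriers from the separated molecules; the geometries come from B3LYP-D3(BJ)/def2-SVP. Between B3LYP-D3(BJ)/def2-SVP and B3LYP-D3(BJ)/def2-TZVP this step's barrier moves by +5.0 kcal/mol: from 9.2 kcal/mol to 14.2 kcal/mol. Among the 125 steps of its class computed alike the median move is +3.6 kcal/mol; between +3.0 kcal/mol and +4.8 kcal/mol lie eight of ten: this step lies over the upper end of that span. What to allow for on a next step of this class computed alike: 1.2 kcal/mol around the barrier at B3LYP-D3(BJ)/def2-SVP with the class's median added, as in eight of ten or more of these steps. For this step the sum did not come within the allowance: 12.8 kcal/mol, 1.4 kcal/mol from its barrier at B3LYP-D3(BJ)/def2-TZVP.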